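Student: How high is the barrier when `C#C[C@H](C=O)CO` falls apart into `C#CC=C` and `O=CO`, and how good was a guess made from the drawings alone?

Let us begin with what the forecaster could see. It had the labelled reaction, `C#C[C@H:6]([CH:3]=O)[CH2:2][OH:9]>>C#C[CH:6]=[CH2:2].O=[CH:3][OH:9]`, the list of bonds that change, the method and the medium. It saw no energy, no distance and no bond order of the calculation.

What the drawings say is this. The hydroxyl oxygen O9 sits on the methylene carbon C2, and C2 is bonded to C6, which carries the ethynyl group and the aldehyde carbon C3. Between reactant and products, O9-C3 forms, C6-C3 breaks and O9-C2 breaks. C2-C6 rises to a double bond. The four reacting atoms C6, C3, O9 and C2 make a ring of four atoms at the transition state, and no hydrogen changes its partner.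

The forecaster reasoned that a ring of four atoms would force O9 into a cramped approach to C3. It thought that the electrons of the breaking carbon-carbon bond would have to be redirected into the new pi bond in the same motion. The forecaster judged such an arrangement to be poorly matched in its orbitals, so it expected a barrier above those of ordinary pericyclic reactions. The ethynyl group and the electrophilic aldehyde carbon were expected to help only slightly. For the geometry, the forecaster pictured O9-C2 stretched beyond a normal single bond but still holding. It expected O9-C3 to be somewhat longer than that, since it assumed that the aldehyde carbon would still be close to planar. The forecaster counted the bonds traded on each side and thought that the reaction should be close to thermoneutral, so it expected a balanced, central transition state.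

Now the geometry of the calculation. The reactant shows an O9-C2 distance of 1.41 Å in the reactant as the data set optimised it and a C6-C3 distance of 1.54 Å. The saddle point has 1.65 Å for O9-C3 and 2.08 Å for C6-C3 and 1.85 Å for O9-C2 at the transition state. On the product side the calculation gives an O9-C3 distance of 1.36 Å in the products as the data set optimised them together.

For the bonding a convention is needed: the bond orders are of Wiberg's kind, in the IAO basis and the charges are IAO charges, at B3LYP-D3(BJ)/def2-SVP on the data set's geometries. At the saddle point the calculation gives an O9-C3 bond order of 0.63 at the transition state, an O9-C2 bond order of 0.46 and a C6-C3 bond order of 0.36. For the fourth bond of the ring the calculation gives a C2-C6 bond order of 1.27. On how far the two bonds to oxygen have come: O9-C3 stands at 57% of its change in bond order, and O9-C2 stands at 54% of its change in bond order. Over the whole ring, on average the three forming and breaking bonds stand at 58% of their change in bond order.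

Now your question about the height. A word on the convention: barriers are counted from the reactant as the data set optimised it; unless something else is named they are given in electronic energy with zero-point energy, in the gas phase, at B97-D3/def2-mSVP. The energies at B97-D3/def2-mSVP are those of the data set of Grambow, Pattanaik and Green; the set checked that the motion of the imaginary mode fits the bonds that change and reports no path followed down from the saddle point; bond orders, charges and any energy named at B3LYP-D3(BJ)/def2-SVP are ours, on the data set's geometries. The calculation gives a 47.3 kcal/mol barrier in electronic energy with zero-point energy at B97-D3/def2-mSVP in the gas phase (above the reactant as the data set optimised it). Between the two sides it gives a reaction energy of -6.3 kcal/mol in electronic energy with zero-point energy at B97-D3/def2-mSVP in the gas phase (between the two sides as the data set optimised them). At this level, and counted this way, the calculation puts the reaction further downhill than the forecaster's guess of close to thermoneutral. For the way back it gives a reverse barrier of 53.6 kcal/mol in electronic energy with zero-point energy at B97-D3/def2-mSVP in the gas phase (above the products as the data set optimised them together, as one complex).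

That leaves the verdicts, one by one. On the height: the blind forecast of 70.0 kcal/mol for the barrier in electronic energy with zero-point energy at B97-D3/def2-mSVP in the gas phase (above the reactant as the data set optimised it) came out 22.7 kcal/mol too high. On the new bond to oxygen: the blind forecast of 2.05 Å for O9-C3 at the transition state came out 0.40 Å too long. On the old bond to oxygen: the forecast of 1.95 Å for O9-C2 came out 0.10 Å too long, which counts as a hit. On the character of the saddle point: the blind forecast that the transition state would be central holds: the saddle point is central.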